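I begin with what the forecaster could see. It saw the two structures, `NC[NH+:1]([O-:3])[CH2:7]N` and `NC[NH:1][O:3][CH2:7]N`, the list of bonds that change, the method and the medium. It saw no number from any calculation.

Let me read the drawing myself. In the reactant N1 carries a formal positive charge and O3 a formal negative one. N1 is bonded to O3, to a hydrogen and to two methylene groups, each bearing an amino group. C7 is one of those methylene carbons. C7-N1 breaks. C7-O3 forms. N1 and O3 are bonded on both sides, so the three reacting atoms make a ring of three at the saddle point. The product has no formal charges.

Now the forecast. The forecaster reasoned that C7 must bridge N1 and O3 in the transition state. It reasoned that the directly bonded pair N1 and O3 leaves the migrating carbon little room, so both partial bonds should come out alike in length. It expected the breaking bond to be stretched beyond a normal single bond, and it expected the forming bond to be the slightly longer of the two. The forecaster thought that the bridging shape would force symmetric partial bonding, so the transition state should be central even though it expected energy to be released. On the barrier, the forecaster argued that a shift of this kind would be costly, because a strong bond to nitrogen would be given up while the new bond to oxygen would be weak in the triangle. It thought that the amino group on C7 could lend its lone pair to the migrating carbon, and that this should reduce the cost. The forecaster judged that the nitrogen fragment would be a comfortable leaving group.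

I turn to the calculation, geometry before energy. The saddle point shows lengths of 2.24 Å for C7-N1 and 2.21 Å for C7-O3 at the transition state. I need a convention for the next numbers: by bond order is meant the Wiberg bond order in the IAO basis, by charge the IAO charge, at B3LYP-D3(BJ)/def2-SVP on the data set's geometries. The calculation gives a C7-N1 bond order of 0.20 at the transition state and a C7-O3 bond order of 0.23. On how far each has come: C7-N1 has made 78% of its change in bond order, and C7-O3 has made 19% of its change in bond order. At the transition state, C7-O3 is less advanced than C7-N1. On average the two forming and breaking bonds stand at 48% of their change in bond order at the transition state. Where does the charge sit? The calculation gives a charge of -0.71 e on O3, a charge of -0.24 e on N1 and a charge of 0.05 e on C7.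

Now I need energies, and a convention for them: barriers are counted from the reactant as the data set optimised it on its own; unless something else is named they are given in electronic energy, in the gas phase, at B3LYP-D3/TZVP. The RGD1 data set gives the energies, at B3LYP-D3/TZVP; ours, on the set's geometries, are the bond orders and charges, at B3LYP-D3(BJ)/def2-SVP; the set assigned the saddle point to this reaction with a trained classifier, and it reports no path followed from it at a DFT level. The data set lists this step in the opposite direction: the side told here as the reactant is the one that it lists as the product, and the barrier told here is counted from the data set's own energies of the saddle point and of that side. For the step the calculation gives a barrier in electronic energy at B3LYP-D3/TZVP in the gas phase (above the reactant as the data set optimised it on its own) that comes to 45.3 kcal/mol. Between the two sides it gives a -14.6 kcal/mol reaction energy in electronic energy at B3LYP-D3/TZVP in the gas phase (between the molecules of the two sides, each as the data set optimised it on its own). For the way back it gives a reverse barrier in electronic energy at B3LYP-D3/TZVP in the gas phase (above the product as the data set optimised it on its own) that comes to 59.9 kcal/mol.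

I go through the verdicts one item at a time. On the breaking bond: the blind forecast of 1.95 Å for C7-N1 at the transition state was 0.29 Å too short. On the forming bond: the forecast of 2.05 Å for C7-O3 was 0.16 Å too short. On the position of the saddle point: the blind forecast that the transition state would be central holds: the saddle point is central. On the height: the blind forecast of 28.0 kcal/mol for the barrier in electronic energy at B3LYP-D3/TZVP in the gas phase (above the reactant as the data set optimised it on its own) was 17.3 kcal/mol too low.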